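`N#Cc1ccc([C@@H:2]2[CH:5]=[CH:6][CH2:3][C:1](=O)[O:8]2)cc1>>N#Cc1ccc(/[CH:2]=[CH:5]/[CH:6]=[CH2:3])cc1.O=[C:1]=[O:8]`

`O=[C:1]1[CH2:3][CH:6]=[CH:5][C@H:2](C2CCCC2)[O:8]1>>O=[C:1]=[O:8].C1CCC(/[CH:2]=[CH:5]/[CH:6]=[CH2:3])C1`

The two reactions drawn here belong to one class: read from left to right, each is a retro-hetero-Diels-Alder loss of carbon dioxide from a 3,6-dihydro-2-pyranone to a diene.

The 4-cyanophenyl member and the cyclopentyl member start from one and the same ring, a six-membered ring with one ring oxygen, one carbon-carbon double bond and a cyclic ester group. Going round it, C1 is the carbonyl carbon, bonded to the ring oxygen O8 and to the methylene carbon C3; C3 is bonded to C6, C6 is double-bonded to C5, C5 is bonded to C2, and C2 is bonded back to O8. In both members, C3-C1 breaks and C2-O8 breaks, and no bond forms between atoms that were apart. C3-C6 rises to a double bond, C5-C2 rises to a double bond, and C6-C5 drops to a single bond. O8-C1 rises to a double bond, and C1 departs with O8 and its carbonyl oxygen as carbon dioxide. The one change between the members is the group on C2. In the 4-cyanophenyl member it is a phenyl ring with a cyano group at the para position; in the cyclopentyl member it is a saturated five-membered carbon ring. Either group stands directly on a reacting atom, the carbon at which C2-O8 breaks. It stays on C2 in the product diene, the chain C2, C5, C6, C3, which ends in a methylene group at C3.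

Gaps of 1.0 kcal/mol or less are left uncalled; a barrier means, for both members, the height above the reactant at its lowest located minimum; the numbers compared are barriers at B3LYP-D3(BJ)/def2-SVP in the gas phase; both kinds of energy are computed on one set of geometries, optimised at B3LYP-D3(BJ)/def2-SVP, with the harmonic frequencies from there; for the free energies every molecule counts as an ideal gas at 1 atm and 298.15 K.

The 4-cyanophenyl member comes to a barrier of 32.2 kcal/mol in electronic energy, the cyclopentyl member to one of 36.9 kcal/mol; the gap is 4.7 kcal/mol, and the lower barrier is the 4-cyanophenyl member's.

The barriers in free energy are 31.3 kcal/mol for the 4-cyanophenyl member and 33.6 kcal/mol for the cyclopentyl member: the 4-cyanophenyl member has the lower barrier, by 2.3 kcal/mol.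

The barriers move by -0.9 kcal/mol for the 4-cyanophenyl member and by -3.3 kcal/mol for the cyclopentyl member between electronic energy and free energy; taken as the cyclopentyl member's barrier less the 4-cyanophenyl member's, the gap is +4.7 kcal/mol in electronic energy and +2.3 kcal/mol in free energy, a move of 2.4 kcal/mol.

For the 387 pairs counted in this class, which 306 reactions make up, a single barrier moves by a median of 2.1 kcal/mol, the gap of a pair by a median of 0.5 kcal/mol, signs left aside; eight of ten gaps stay within 1.1 kcal/mol; among the 267 pairs with a called gap in electronic energy the order is the same in free energy for 242, the other way round for 1 and too close to call for 24; this pair is one of those counted.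

Turning to a further pair of the class, the estimate of the gap in free energy is the gap in electronic energy, to within 1.1 kcal/mol in eight cases of ten; a single barrier is another matter: its median move, 2.1 kcal/mol, is at least twice the gap's, 0.5 kcal/mol; the 1.1 kcal/mol comes from the spread of the gaps' moves and says nothing of the error of the harmonic treatment.

This pair's gap moves by 2.4 kcal/mol, beyond the allowance of 1.1 kcal/mol; the pair's order holds: the 4-cyanophenyl member has the lower barrier in electronic energy and in free energy.

How often such an estimate holds was counted on some computed cases of the class; for further cases it may hold less often.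

The electronic barriers are better taken from ωB97M-V/def2-TZVP, which on the same geometries gives 39.5 kcal/mol for the 4-cyanophenyl member and 42.5 kcal/mol for the cyclopentyl member. In free energy, by the same corrections as above, they become 38.6 kcal/mol for the 4-cyanophenyl member and 39.2 kcal/mol for the cyclopentyl member, so there the two barriers are too close to rank.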